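`C[SiH:6](C)[CH2:4]/[CH:1]=[CH:9]/c1cccc([N+](=O)[O-])c1>>C[SiH:6](C)[C@H:9](c1cccc([N+](=O)[O-])c1)[CH:1]=[CH2:4]`

`CC(C)C/[CH:9]=[CH:1]/[CH2:4][SiH:6](C)C>>CC(C)C[C@H:9]([CH:1]=[CH2:4])[SiH:6](C)C`

As drawn, from left to right, either reaction is a 1,3-silyl shift of an allylsilane.

The single change between the two structures is the group on C9: a 3-nitrophenyl ring in the 3-nitrophenyl member, an isobutyl chain in the isobutyl member. The rest of each reactant is one shared skeleton. Three carbons, C4, C1 and C9, form an allyl unit with a double bond between C1 and C9. C4 is a methylene carbon bonded to the silicon atom Si6, which carries two methyl groups and one hydrogen.

In both reactions Si6-C9 forms and Si6-C4 breaks, so the dimethylsilyl group passes from one end of the allyl unit to the other. In the same step C4-C1 rises to a double bond and C1-C9 drops to a single bond.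

The changed group sits directly on C9, the atom that takes up the silicon. In the 3-nitrophenyl member, C9 is bonded to a benzene ring, and the nitro group stands on that ring at the position meta to this link. In the isobutyl member, C9 is bonded to a methylene carbon, which leads on to a carbon bearing two methyl groups.

Each product has a terminal vinyl unit, with C4 as its methylene end, joined through C1 to C9. C9 is now a stereocentre, drawn as one enantiomer, and bears hydrogen, the vinyl unit, the dimethylsilyl group and the changed group.

Electronic energy and the level B3LYP-D3(BJ)/def2-SVP apply to every barrier here; either member's barrier starts from the reactant at its lowest located minimum; a gap is called only where it is larger than 1.0 kcal/mol; one set of geometries, from the gas phase, serves both media.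

For the 3-nitrophenyl member the barrier in the gas phase is 46.9 kcal/mol, for the isobutyl member it is 51.3 kcal/mol; the 3-nitrophenyl member's is the lower by 4.4 kcal/mol.

The 3-nitrophenyl member comes to a barrier of 46.2 kcal/mol in a conductor-like polarizable continuum model of toluene, the isobutyl member to one of 51.0 kcal/mol; the 3-nitrophenyl member's is the lower by 4.8 kcal/mol.

The barriers move by -0.7 kcal/mol for the 3-nitrophenyl member and by -0.3 kcal/mol for the isobutyl member between the gas phase and the conductor-like model of toluene; the isobutyl member's barrier less the 3-nitrophenyl member's makes a gap of +4.4 kcal/mol before the change and of +4.8 kcal/mol after, a move of 0.4 kcal/mol.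

With 257 pairs of 198 reactions of this class counted, a barrier's move has a median size of 0.6 kcal/mol, a gap's move one of 0.2 kcal/mol, and eight of ten gaps move by no more than 0.5 kcal/mol; where the gap is called in the gas phase, in 166 pairs, the order holds in the conductor-like model of toluene in 162, turns in none and is too close to call in 4; the count takes in this pair too.

Turning to a further pair of the class, the estimate of the gap in the conductor-like model of toluene is the gap in the gas phase, to within 0.5 kcal/mol in eight cases of ten; a single barrier is another matter: its median move, 0.6 kcal/mol, is at least twice the gap's, 0.2 kcal/mol; these numbers are on the change of medium alone, not on how true the continuum model is.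

With 0.4 kcal/mol, the move of this pair's gap lies within the allowance of 0.5 kcal/mol; the pair's order holds: the 3-nitrophenyl member has the lower barrier in the gas phase and in the conductor-like model of toluene.

How often such an estimate holds was counted on some computed cases of the class; for further cases it may hold less often.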